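The forecaster could see the structures, the bonds that change, the level, the medium and what was asked. It could see no number of the calculation: no energy, no length, no bond order, no charge.

The reaction as drawn is `CC(C)C[C@H:1]([CH3:4])[O:5][CH:9]=[O:8]>>CC(C)C[CH:1]=[CH2:4].[O:5]=[CH:9][OH:8]`. As drawn, from left to right, this step is an ester pyrolysis (syn elimination of an acid from a carboxylic or carbonic ester).

The drawing can be read atom by atom. C1 bears one hydrogen, a branched alkyl chain, the methyl carbon C4 and the ester oxygen O5. O5 is joined to C9, the formyl carbon, and C9 carries one hydrogen and a double bond to O8. H4 is one of the three hydrogens of the methyl group on C4. On the product side the former H4 stands on O8, C9 has its double bond to O5, and C1 and C4 share a terminal double bond. The branched chain stays on C1 and takes no part in the bonds that change. The reactant carries no formal charge, and neither product does. In the drawing, H4-O8 forms, while H4-C4 and C1-O5 break. C4-C1 rises to a double bond, O5-C9 rises to a double bond, and C9-O8 drops to a single bond. The reacting atoms H4, C4, C1, O5, C9 and O8 form a ring of six atoms at the transition state.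

The forecaster reasoned that a strong carbon-oxygen bond and a carbon-hydrogen bond would both have to be largely broken. It reasoned that only a weak new oxygen-hydrogen bond and a carbon-carbon pi bond would form in return, but it was mistaken to count that oxygen-hydrogen bond as weak, since the bond is strong once fully formed. The forecaster guessed a barrier height from that balance for a secondary ester giving up a hydrogen from a primary carbon. At the transition state the C1-O5 bond should be considerably stretched. H4 should sit between C4 and O8. The forecaster guessed one distance for H4-C4 and one for H4-O8. The forecaster concluded that the transition state should be central.

The saddle point of this step is the place to begin, and there the calculation finds a single imaginary frequency of 1269i cm-1. In that vibration, H4-O8 makes up 51% of the stretching of the three forming and breaking bonds in the imaginary mode, H4-C4 makes up 47% of the stretching of the three forming and breaking bonds in the imaginary mode and C1-O5 makes up 1% of the stretching of the three forming and breaking bonds in the imaginary mode. The path runs in one stage.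

Next come the distances. The optimised structures have C1-O5 at 1.46 Å at the reactant end of the path and C1-O5 at 2.09 Å at the transition state. On the carbon side of H4 the path has H4-C4 at 1.10 Å at the reactant end of the path and H4-C4 at 1.30 Å at the transition state. The forecast of 1.35 Å for H4-C4 is 0.05 Å longer than the calculated value and counts as a hit. The oxygen side of H4 comes out as H4-O8 at 0.98 Å at the product end of the path and H4-O8 at 1.33 Å at the transition state. For this distance, the forecast of 1.25 Å for H4-O8 is 0.08 Å shorter than the calculated value and counts as a hit.

The electronic side of the saddle point comes next. Bond orders are Wiberg bond orders in the IAO basis and charges are IAO charges, at B3LYP-D3(BJ)/def2-SVP. The three drawn bonds carry a bond order of 0.49 for H4-C4 at the transition state, a bond order of 0.30 for C1-O5 and a bond order of 0.34 for H4-O8. The bond order of C1-O5 at the transition state, 0.30, is smaller than that of H4-C4, 0.49. The heavy-atom frame of the ring carries a bond order of 1.36 for C4-C1 at the transition state, a bond order of 1.50 for O5-C9 and a bond order of 1.44 for C9-O8. Among the charges stand a charge of 0.15 e on H4 at the reactant end of the path and a charge of 0.27 e on H4 at the transition state, and the ester oxygen has a charge of -0.34 e on O5 at the reactant end of the path and a charge of -0.49 e on O5 at the transition state. H4-C4 has made 51% of its change in bond order, C1-O5 has made 66% of its change in bond order, and H4-O8 has made 44% of its change in bond order. On average the three forming and breaking bonds stand at 54% of their change in bond order. On the look of the saddle point, the blind forecast that the transition state would be central holds: the saddle point is central.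

The final question is the energy of the step. What follows is electronic energy at ωB97M-V/def2-TZVP on geometries from B3LYP-D3(BJ)/def2-SVP in the gas phase wherever nothing else is named, with each barrier counted from the minimum at the reactant end of the path. The elimination comes with a reaction energy of 12.7 kcal/mol in electronic energy between the minima at the two ends of the path at ωB97M-V/def2-TZVP//B3LYP-D3(BJ)/def2-SVP in the gas phase. Going from the gas phase to a conductor-like polarizable continuum model of acetonitrile at B3LYP-D3(BJ)/def2-SVP, in electronic energy, lowers the barrier, counted from the reactant at its lowest located minimum, by 1.1 kcal/mol. Going from the gas phase to a conductor-like polarizable continuum model of toluene at B3LYP-D3(BJ)/def2-SVP, in electronic energy, moves the barrier, counted from the reactant at its lowest located minimum, by 0.6 kcal/mol, which counts as about the same. The barrier in electronic energy above the minimum at the reactant end of the path in the gas phase, always with the saddle point and the minima on both sides as optimised at B3LYP-D3(BJ)/def2-SVP, comes to 43.7 kcal/mol at B3LYP-D3(BJ)/def2-SVP, 45.9 kcal/mol at B3LYP-D3(BJ)/6-31G(d), 45.9 kcal/mol at PBE0-D3(BJ)/def2-SVP, 47.6 kcal/mol at ωB97X-D/def2-TZVP and 47.7 kcal/mol at ωB97M-V/def2-TZVP. The blind forecast of 45.0 kcal/mol for the barrier in electronic energy above the minimum at the reactant end of the path at ωB97M-V/def2-TZVP//B3LYP-D3(BJ)/def2-SVP in the gas phase lies 2.7 kcal/mol under the calculated value.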